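Problem. Take the reaction `C=[CH:2][CH:5]=O.[H]/N=[CH:4]\[NH2:8]>>[H]/N=[CH:4]\[CH:2]=C.O=[CH:5][NH2:8]`. Energies are given in electronic energy at B3LYP-D3/TZVP in the gas phase, unless something else is named, and a barrier is counted from the separate reactants, each as the data set optimised it on its own. Bond orders and charges are ours, at B3LYP-D3(BJ)/def2-SVP on the geometries of the RGD1 data set; the energies are that set's own, at B3LYP-D3/TZVP; the set assigned the saddle point to this reaction with a trained classifier, and it reports no path followed from it at a DFT level. How high is the barrier, and which of C4-C2 and N8-C4 is further along at the transition state?

Solution. Read the structures before anything else. The one reactant, `C=[CH:2][CH:5]=O`, is a vinyl group on C2 joined to a formyl carbon, C5. The other reactant, `[H]/N=[CH:4]\[NH2:8]`, has C4 in the middle, doubly bonded to an imine nitrogen and singly bonded to the amino nitrogen N8. On the product side, `[H]/N=[CH:4]\[CH:2]=C` has the vinyl carbon C2 on C4, and `O=[CH:5][NH2:8]` has the amino nitrogen N8 on the formyl carbon C5. The two molecules have swapped partners.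

That fixes the bookkeeping. Two bonds form, C4-C2 and N8-C5. Two bonds break, C5-C2 and N8-C4. The four atoms C2, C5, N8 and C4 make a ring of four atoms at the saddle point, each one bonded to an old partner and a new one. The vinyl double bond, the carbonyl and the imine double bond are drawn the same on both sides, so I leave them alone.

What do the four contacts look like in that ring? The calculation gives lengths of 1.80 Å for C4-C2 and 1.57 Å for N8-C5 and 1.96 Å for C5-C2 and 1.56 Å for N8-C4 at the transition state.

How far has each bond come? A note on the measure: the bond orders are of Wiberg's kind, in the IAO basis and the charges are IAO charges, at B3LYP-D3(BJ)/def2-SVP on the data set's geometries. For the two bonds at C4 the calculation gives this much: C4-C2 has made 54% of its change in bond order at the transition state, and N8-C4 has made 35% of its change in bond order. That is the pair the problem asks about, and at the transition state, C4-C2 is further along than N8-C4. For the two bonds at C5: N8-C5 has made 60% of its change in bond order at the transition state, and C5-C2 has made 60% of its change in bond order. Over the whole ring, on average the four forming and breaking bonds stand at 52% of their change in bond order, and this is a central transition state. How evenly do the four changes share the work? The calculation gives a synchronicity of 0.89 at the transition state.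

How is the charge spread over the ring? The calculation puts C2 with a charge of -0.23 e at the transition state and C5 with a charge of 0.28 e. On the other side of the ring it has N8 with a charge of -0.31 e and C4 with a charge of 0.13 e.

Now the energies. How high is the saddle point? The calculation gives a barrier in electronic energy at B3LYP-D3/TZVP in the gas phase (above the separate reactants, each as the data set optimised it on its own) that comes to 73.3 kcal/mol. Where do the products lie? The calculation gives a reaction energy of -9.1 kcal/mol in electronic energy at B3LYP-D3/TZVP in the gas phase (between the molecules of the two sides, each as the data set optimised it on its own). For the way back it gives a reverse barrier of 82.4 kcal/mol in electronic energy at B3LYP-D3/TZVP in the gas phase (above the separate products, each as the data set optimised it on its own).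

In short: a barrier of 73.3 kcal/mol in electronic energy at B3LYP-D3/TZVP in the gas phase (above the separate reactants, each as the data set optimised it on its own); C4-C2 further along than N8-C4 at the transition state.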